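Before anything else, what stands on the atoms that react? Here is the step as drawn: `CO[C:2](=[CH2:4])[CH2:5][CH2:1][C:9](c1ccccc1)=[CH2:7]>>CO[C:2]([CH2:4][CH2:7][C:9](c1ccccc1)=[CH2:1])=[CH2:5]`. A methoxy group sits on C2 and a phenyl ring on C9. Each of these two carbons carries a double bond to a methylene end, C4 on the one side and C7 on the other. Between them runs a chain of two methylene carbons, C5 and C1, joined by a single bond. Read without labels, the left side is `C=C(CCC(=C)c1ccccc1)OC` and the right side is `C=C(CCC(=C)c1ccccc1)OC`, one and the same compound.

As drawn, from left to right, this step is a Cope rearrangement.

What has to change? C4-C7 forms and C5-C1 breaks. C2-C5 rises to a double bond and C1-C9 rises to a double bond, while C4-C2 drops to a single bond and C9-C7 drops to a single bond. The six atoms C1, C2, C4, C5, C7 and C9 form the ring of the transition state, and that ring is a boat.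

By what measure will the extent of these changes be judged? Bond orders are Wiberg bond orders in the IAO basis.

What might be said from the structures alone? The forecaster reasoned that the two sides were one compound and that the reaction had no driving force. It reasoned that this alone would put the transition state at the middle of the path. The forecaster expected the boat to cost energy through eclipsing of the two allyl halves and through repulsion between C2 and C9. The forecaster thought the methoxy group and the phenyl group should each stabilise an allyl-radical-like half and lower the barrier somewhat, but was probably mistaken about that stabilisation, since each group sits on the middle carbon of its half, where an allyl radical's singly occupied orbital has a node. On the forecaster's premise, bond breaking should run ahead of bond making, with C5-C1 expected to lengthen before C4-C7 had closed much. A single saddle with no intermediate was expected, so the path should run in one stage. The forecaster inferred its figure for the barrier from a boat carrying these two groups.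

Each of those claims needs a number before it can be trusted, and a number needs a convention. Unless something else is named, an energy here is an electronic energy at B3LYP-D3(BJ)/def2-SVP in the gas phase, and a barrier is counted from the minimum at the reactant end of the path.

Where do the atoms stand at the first point worth a look? The two bonds to watch are C4-C7 and C5-C1: at 1% of the stretch of the path in which the bonds change the electronic energy at B3LYP-D3(BJ)/def2-SVP in the gas phase is 15.6 kcal/mol above the minimum at the reactant end of the path, with C4-C7 at 2.58 Å (bond order 0.05), C5-C1 at 1.62 Å (0.93).

How high is the summit of the path? At the summit the calculation finds a barrier of 38.5 kcal/mol in electronic energy above the minimum at the reactant end of the path at B3LYP-D3(BJ)/def2-SVP in the gas phase. Right beside it stands a barrier of 45.2 kcal/mol in electronic energy above the minimum at the reactant end of the path at ωB97M-V/def2-TZVP//B3LYP-D3(BJ)/def2-SVP in the gas phase. The blind forecast of 39.0 kcal/mol for the barrier in electronic energy above the minimum at the reactant end of the path at B3LYP-D3(BJ)/def2-SVP in the gas phase lies 0.5 kcal/mol over the calculated value and counts as a hit.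

A height is one thing and a place is another. Where within the stretch does the summit sit? The transition state lies at 52% of the stretch of the path in which the bonds change. The blind forecast that the transition state would be central holds: judged by how far the bond changes have come, the transition state is central.

The next question concerns the two bonds taken one by one. At what point of the stretch does each reach the middle of its change? C5-C1 reaches half of its change at 49% of the stretch of the path in which the bonds change, and C4-C7 reaches half of its change at 51% of that stretch. At the transition state, C5-C1 and C4-C7 are about equally far along. Turning to the sequence of these two, the blind forecast that C5-C1 would change before C4-C7 along the path stays open: the calculation does not settle it.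

How many stages does the path have? The forecast that the path would run in one stage holds: the path runs in one stage.

What remains is the other side of the saddle, where the two bonds can be looked at once more: at 97% of the stretch of the path in which the bonds change the electronic energy at B3LYP-D3(BJ)/def2-SVP in the gas phase is 19.7 kcal/mol above the minimum at the reactant end of the path, with C4-C7 at 1.62 Å (bond order 0.93), C5-C1 at 2.60 Å (0.05). The point at 97% of that stretch is not the path's end: its energy stands 14.4 kcal/mol above the minimum at the product end of the path. The calculation assigns the step a reaction energy of 5.3 kcal/mol in electronic energy between the minima at the two ends of the path at B3LYP-D3(BJ)/def2-SVP in the gas phase.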